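Which bonds have to be made and broken in `C[CH:4]=[N+:6]=[N-:1].COC(=O)[CH:2]=[C:5](C)C>>COC(=O)[C@@H:2]1[N:1]=[N:6][C@H:4](C)[C:5]1(C)C`? Two bonds have to be made: C4-C5 forms and N1-C2 forms. No two atoms come apart: C4-N6 drops to a single bond and C5-C2 drops to a single bond.

What do you have on the left of the arrow? One partner is diazoethane. Its C4 carries a methyl group and one hydrogen and is doubly bonded to N6. N6 bears the formal plus charge, and N1, at the end of the chain, bears the formal minus charge. The other partner is a methyl ester. Its C2 holds the ester group and one hydrogen, its C5 holds two methyl groups, and these two carbons share a double bond.

Where does each end of the chain go? Read the product: C4 is joined to C5, and N1 is joined to C2. So the carbon end of the chain meets the carbon with the two methyl groups, and the nitrogen end meets the carbon with the ester group.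

What do you get? Walk round the product and you pass C2, N1, N6, C4 and C5, then return to C2: a ring of five atoms as drawn. N1 and N6 are drawn with a double bond on both sides of the arrow, and the formal charges are gone from the product. C5 now has four carbon neighbours: C2, C4 and its two methyl groups. C2 and C4 are stereocentres as drawn, each with one hydrogen.

Both new bonds belong to the same step, with one saddle point on the way. At that saddle point the reacting atoms form a ring of five atoms, and the ester's carbonyl group is s-cis to the reacting C5-C2 double bond. How high is it?

Each number in a solvent rests on single points at the gas-phase geometries, in electronic energy at B3LYP-D3(BJ)/def2-SVP, and is set against the gas phase; the barrier is counted from the complex of the two partners; up to 0.5 kcal/mol counts as about the same. The calculation gives a barrier of 16.3 kcal/mol in the gas phase for this step. The conductor-like model lowers the barrier by 0.7 kcal/mol in acetonitrile and lowers it by 0.4 kcal/mol in toluene: the second counts as about the same as in the gas phase. SMD lowers the barrier by 0.2 kcal/mol in acetonitrile and raises it by 0.3 kcal/mol in toluene: both count as about the same as in the gas phase. The two continuum models part most for toluene: SMD gives a barrier 0.7 kcal/mol higher than the conductor-like model. The charges are IAO charges. The labelled atoms are C2 and C5 of the ester partner and C4, N6 and N1 of the diazo chain; at them C4-C5 forms, N1-C2 forms, C4-N6 drops to a single bond and C5-C2 drops to a single bond. Signs aside, the labelled atoms bear 0.31 e less charge at the transition state than at the reactant end of the path. Of every 100 steps computed alike whose labelled atoms bear over 0.10 e less charge, signs aside, at the transition state, acetonitrile in the conductor-like model lowers the barrier in 31, leaves it about the same in 35 and raises it in 34: this step is one of the 31 with the lower barrier; in SMD acetonitrile leaves this step's barrier about the same.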